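Start with what is drawn. The diene `[CH2:4]=[CH:6]/[CH:8]=[CH:3]/F` carries a fluorine on C3, one of its two ends, while the other end, C4, is a plain methylene. The alkene partner `[CH2:2]=[C:9](Br)C(=O)OC` has both a bromine and a methyl ester group on C9, and C2 is an unsubstituted methylene. C4-C9 forms and C3-C2 forms, so a six-membered ring closes. In the product `COC(=O)[C@@:9]1(Br)[CH2:4][CH:6]=[CH:8][C@H:3](F)[CH2:2]1`, C9 is a quaternary carbon.

From the structures alone, the forecaster reasoned that the ester should make the alkene reactive toward a diene. It reasoned that fluorine would dampen the diene a bit. The forecaster judged this pairing of ends to be the less natural one, but it thought fluorine a weak director. With bromine on the carbon that must bond to C4, the forecaster expected a barrier somewhat above that of a plain acrylate with butadiene. For the reaction energy, the forecaster expected the trade of two pi bonds for two sigma bonds to be strongly downhill. It thought that the quaternary centre and the lost conjugation of the ester would trim the release somewhat.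

Convention for these notes: unless something else is named, an energy here is an electronic energy at ωB97M-V/def2-TZVP on geometries from B3LYP-D3(BJ)/def2-SVP in the gas phase, and a barrier is counted from the separated molecules. For the saddle point, whose reacting atoms form a ring of six (exo, with the ester carbonyl s-cis to the reacting double bond beside it), the calculation gives a barrier in electronic energy above the separated molecules at ωB97M-V/def2-TZVP//B3LYP-D3(BJ)/def2-SVP in the gas phase that comes to 17.6 kcal/mol. On the barrier, the blind forecast of 20.5 kcal/mol for the barrier in electronic energy above the separated molecules at ωB97M-V/def2-TZVP//B3LYP-D3(BJ)/def2-SVP in the gas phase was 2.9 kcal/mol too high. The two sides of the step are linked by a reaction energy of -50.7 kcal/mol in electronic energy between the separate, relaxed molecules of the two sides at ωB97M-V/def2-TZVP//B3LYP-D3(BJ)/def2-SVP in the gas phase. The blind forecast of -37.0 kcal/mol for the reaction energy in electronic energy between the separate, relaxed molecules of the two sides at ωB97M-V/def2-TZVP//B3LYP-D3(BJ)/def2-SVP in the gas phase was 13.7 kcal/mol too high.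

Now the same saddle point in other kinds of energy. Adding vibrations at their ground level, going from electronic energy to electronic energy with zero-point energy at B3LYP-D3(BJ)/def2-SVP in the gas phase raises the barrier, counted from the separated molecules, by 1.6 kcal/mol. Next, going from electronic energy to enthalpy at B3LYP-D3(BJ)/def2-SVP in the gas phase moves the barrier, counted from the separated molecules, by 0.8 kcal/mol, which counts as about the same. The step to free energy is another matter: going from electronic energy to free energy (harmonic, 1 atm) at B3LYP-D3(BJ)/def2-SVP in the gas phase raises the barrier, counted from the separated molecules, by 14.9 kcal/mol. Reminder on the Grimme treatment: each vibration's entropy is placed between that of a harmonic oscillator and that of a free rotor, closer to the rotor the softer the vibration, while zero-point energy and enthalpy stay harmonic. With that treatment and the other standard state I get a barrier in free energy (low modes after Grimme, 1 M) above the separated molecules at ωB97M-V/def2-TZVP//B3LYP-D3(BJ)/def2-SVP in the gas phase that comes to 31.2 kcal/mol.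

Last, the starting point of the count. The two partners form a complex, and from there the calculation has a barrier in electronic energy above the complex of the two partners at ωB97M-V/def2-TZVP//B3LYP-D3(BJ)/def2-SVP in the gas phase that comes to 19.6 kcal/mol.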